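The question is how high the barrier of this step lies, how long the forming bonds are at the transition state, and where along the path that transition state stands. The forecaster could see the two reacting structures, the bonds that change, the level and the medium; it could see no number of the calculation. The step as drawn is `C=C/[CH:1]=[N+:8](/C)[CH2-:3].C/[CH:2]=[CH:7]\C(F)(F)F>>C=C[C@H:1]1[N:8](C)[CH2:3][C@H:2](C)[C@@H:7]1C(F)(F)F`. As drawn, from left to right, this step is a 1,3-dipolar cycloaddition of an azomethine ylide to an alkene. Partner A is `C=C/[CH:1]=[N+:8](\[CH2-:3])C`, which bears C1, C3 and N8, and partner B is `C/[CH:2]=[CH:7]\C(F)(F)F`, which bears C2 and C7.

Read from the drawing, C1 carries the vinyl group and is doubly bonded to N8. N8 carries a methyl group and is joined to the methylene end C3. C2 carries a methyl group and C7 carries the trifluoromethyl group, and these two groups stand cis on the double bond between C2 and C7. Two bonds form, C1-C7 and C3-C2. C1-N8 drops to a single bond, and C7-C2 drops to a single bond. The product is a five-membered ring of C1, C7, C2, C3 and N8, with the vinyl group still on C1.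

From these structures the forecaster reasoned that the ylide would act as the donor and the alkene as the acceptor. The trifluoromethyl group should lower the acceptor orbital, the methyl group should raise it slightly, and the alkene should end up only moderately activated. The forecaster thought the cis arrangement would add a cost as the ring closes. It therefore expected a barrier clearly below that of an unactivated alkene and above that of a strongly activated one.

The forecaster reasoned that C2 would be the more electrophilic alkene carbon, as the carbon beta to the trifluoromethyl group. It reasoned that C3 would be the more nucleophilic end of the dipole, as the unsubstituted terminus. The forecaster expected C3-C2 to be the shorter forming bond at the transition state and C1-C7 the longer one. It argued that a strongly exothermic step with a very reactive dipole should pass an early transition state, with both forming bonds still long.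

Turning to the calculation, the level is ωB97M-V/def2-TZVP//B3LYP-D3(BJ)/def2-SVP in the gas phase, the energies are given in electronic energy and a barrier is counted from the separated molecules, unless something else is named. The height of the saddle point comes in two forms. One is a barrier that comes to 5.2 kcal/mol in electronic energy above the complex of the two partners at ωB97M-V/def2-TZVP//B3LYP-D3(BJ)/def2-SVP in the gas phase. The other is a barrier that comes to -2.1 kcal/mol in electronic energy above the separated molecules at ωB97M-V/def2-TZVP//B3LYP-D3(BJ)/def2-SVP in the gas phase. The blind forecast of 11.0 kcal/mol for the barrier in electronic energy above the separated molecules at ωB97M-V/def2-TZVP//B3LYP-D3(BJ)/def2-SVP in the gas phase lies 13.1 kcal/mol over the calculated value. The minus sign means that the saddle point lies below the separated molecules, which first bind to a complex 7.3 kcal/mol below them. The whole step has a -70.7 kcal/mol reaction energy in electronic energy between the separate, relaxed molecules of the two sides at ωB97M-V/def2-TZVP//B3LYP-D3(BJ)/def2-SVP in the gas phase.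

The next question is what each partner pays for reaching the shape of the saddle point. The electronic distortion energy of partner A at B3LYP-D3(BJ)/def2-SVP in the gas phase, 6.7 kcal/mol, and that of partner B, 6.5 kcal/mol, are about the same. Against that stands an electronic interaction energy of -19.5 kcal/mol between the two distorted partners at the transition state at B3LYP-D3(BJ)/def2-SVP in the gas phase. The frontier orbitals of the free partners are the next thing to read. They include the HOMO of partner A at -4.2 eV at B3LYP-D3(BJ)/def2-SVP and the LUMO of partner B at -0.7 eV at B3LYP-D3(BJ)/def2-SVP. The gap from the HOMO of partner B to the LUMO of partner A at B3LYP-D3(BJ)/def2-SVP, 6.9 eV, is larger than the gap from the HOMO of partner A to the LUMO of partner B at B3LYP-D3(BJ)/def2-SVP, 3.5 eV.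

How much charge has moved at the saddle point is the next question. The charges are IAO charges and the bond orders are of Wiberg's kind, in the IAO basis, at B3LYP-D3(BJ)/def2-SVP. Partner A has given up 0.18 e of charge at the transition state, and partner B has taken up 0.18 e of charge at the transition state.

The lengths of the two forming bonds come next. The optimised structure has C3-C2 at 2.32 Å at the transition state. The forecast of 2.20 Å for C3-C2 is 0.12 Å shorter than the calculated value and counts as a hit. The other forming bond appears as C1-C7 at 2.58 Å. The forecast of 2.40 Å for C1-C7 is 0.18 Å shorter than the calculated value. Set beside these stand C3-C2 at 1.53 Å at the product end of the path and C1-C7 at 1.56 Å.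

Bond orders describe the same saddle point in another measure. The forming bonds appear as C3-C2 with a bond order of 0.31 at the transition state and C1-C7 with a bond order of 0.19. The bonds of the two partners stand as C1-N8 with a bond order of 1.30, C7-C2 with a bond order of 1.58 and N8-C3 with a bond order of 1.31. C1-C7 stands at 18% of its change in bond order, and C3-C2 stands at 28% of its change in bond order. The two forming bonds have made 23% of their change in bond order on average. The saddle point carries a synchronicity of 0.77 at the transition state. Along the path the bonds change in one stage. As for the position of the saddle point along the path, the blind forecast that the transition state would be early holds: the transition state is early.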